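Question: what does the barrier of this step come to in two kinds of calculation, where does the step stand among the steps of its class, and what is to be allowed for a next step of that class? In `C[NH:7][CH:5](C)[N:6]=[C:4](N)N>>C[NH:7][C:4](N)(N)/[N:6]=[CH:5]\C`, C5 bears a methyl group, a hydrogen and the nitrogen N7, itself carrying a methyl group and a hydrogen, while C4 bears two amino groups and a double bond to N6. In this step, as in every member of its class, a carbon-nitrogen bond forms, a carbon-nitrogen bond breaks, a carbon-nitrogen single bond becomes a double bond and a carbon-nitrogen double bond becomes a single bond; the members are steps that start from one molecule, all from a public data set and recomputed here. Membership goes by the changing bonds and by which of them share an atom, not by what else the molecule bears; the largest member has 10 non-hydrogen atoms. The reactant is an open-chain guanidine in which N6 links C5, a saturated carbon, to C4. The step is a shift of the methylamino group: the C5-N7 bond breaks and the N7-C4 bond forms, so N7 passes from C5 to C4 across N6. In the same step, C4-N6 drops to a single bond and C5-N6 rises to a double bond. At the saddle point the reacting atoms C4, N6, C5 and N7 form a ring of four atoms. The product is an open-chain imine: the new double bond joins N6 to C5, which now bears a methyl group and a hydrogen beside it, and C4 now bears four nitrogen atoms, all through single bonds. On geometries from B3LYP-D3(BJ)/def2-SVP throughout: electronic energies in the gas phase, with barriers from the minimum at the reactant end of the path. The barrier of this step: 69.9 kcal/mol at M06-2X/def2-TZVP; 68.0 kcal/mol at ωB97M-V/def2-TZVP; the move, -1.9 kcal/mol. Among the 116 steps of its class computed alike the median move is -1.6 kcal/mol; between -2.4 kcal/mol and -0.6 kcal/mol lie eight of ten: this step lies inside that span. For a next step of this class computed alike, add the class's median to its barrier at M06-2X/def2-TZVP and allow 1.0 kcal/mol either way for the barrier at ωB97M-V/def2-TZVP: the sum lay that near in eight of ten or more of the steps counted. Left as it stands, this step's 69.9 kcal/mol at M06-2X/def2-TZVP lies 1.9 kcal/mol from its barrier at ωB97M-V/def2-TZVP; adding the median gives 68.3 kcal/mol and leaves 0.3 kcal/mol: within the allowance. This step belongs to the 116 steps counted.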